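In the diene `[CH2:1]=[CH:9][C:8](=[CH2:4])C(F)(F)F` the trifluoromethyl group sits on C8, the inner carbon that is joined to the methylene end C4; the other methylene end is C1, joined to C9. In the alkene `[CH2:3]=[CH:2]C(=O)N(C)C` the dimethylamide group hangs on C2, and C3 is a free methylene end. Two bonds form, C1-C3 and C4-C2, so a ring of six atoms closes, and the product `CN(C)C(=O)[C@H:2]1[CH2:3][CH2:1][CH:9]=[C:8](C(F)(F)F)[CH2:4]1` is a cyclohexene in which C9-C8 rises to a double bond, while C1-C9, C8-C4 and C2-C3 drop to single bonds.

The forecaster reasoned that the trifluoromethyl group pulls electron density out of the diene, so that the usual polarity match with an acceptor alkene should be weakened. It reasoned that the nitrogen lone pair feeds into the carbonyl group, so that the amide should do less for the alkene than an ester or an aldehyde would. The barrier was therefore expected to lie above that of a diene with an alkyl or donor group. For the reaction energy the forecaster thought of two pi bonds traded for two sigma bonds, and it expected a large release of energy that should be trimmed by the lost conjugation between amide and alkene.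

Before any energy the convention is needed: barriers are counted from the separated molecules; unless something else is named they are given in electronic energy, in the gas phase, at ωB97M-V/def2-TZVP//B3LYP-D3(BJ)/def2-SVP. For the endo saddle point the calculation gives a 13.7 kcal/mol barrier in electronic energy above the separated molecules at ωB97M-V/def2-TZVP//B3LYP-D3(BJ)/def2-SVP in the gas phase. On the height of this step, the blind forecast of 21.0 kcal/mol for the barrier in electronic energy above the separated molecules at ωB97M-V/def2-TZVP//B3LYP-D3(BJ)/def2-SVP in the gas phase was 7.3 kcal/mol too high. Across the whole step the two sides are linked by a reaction energy in electronic energy between the separate, relaxed molecules of the two sides at ωB97M-V/def2-TZVP//B3LYP-D3(BJ)/def2-SVP in the gas phase that comes to -51.3 kcal/mol. The blind forecast of -35.0 kcal/mol for the reaction energy in electronic energy between the separate, relaxed molecules of the two sides at ωB97M-V/def2-TZVP//B3LYP-D3(BJ)/def2-SVP in the gas phase was 16.3 kcal/mol too high.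

The same saddle point carries other numbers once the kind of energy changes. With vibrations included at their ground level one obtains a 15.5 kcal/mol barrier in electronic energy with zero-point energy above the separated molecules at ωB97M-V/def2-TZVP//B3LYP-D3(BJ)/def2-SVP in the gas phase. Thermal terms then lead to a 14.6 kcal/mol barrier in enthalpy above the separated molecules at ωB97M-V/def2-TZVP//B3LYP-D3(BJ)/def2-SVP in the gas phase. The next kind is a 29.8 kcal/mol barrier in free energy (harmonic, 1 atm) above the separated molecules at ωB97M-V/def2-TZVP//B3LYP-D3(BJ)/def2-SVP in the gas phase. In the treatment of low modes after Grimme, the entropy of each vibration lies between that of a harmonic oscillator and that of a free rotor, closer to the rotor the softer the vibration is, while zero-point energy and enthalpy stay harmonic. This treatment yields a 30.3 kcal/mol barrier in free energy (low modes after Grimme, 1 atm) above the separated molecules at ωB97M-V/def2-TZVP//B3LYP-D3(BJ)/def2-SVP in the gas phase. With the other standard state it becomes a 28.4 kcal/mol barrier in free energy (low modes after Grimme, 1 M) above the separated molecules at ωB97M-V/def2-TZVP//B3LYP-D3(BJ)/def2-SVP in the gas phase.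

Next come the levels of theory on unchanged geometries: the barrier in electronic energy above the separated molecules in the gas phase, always with the saddle point and the minima on both sides as optimised at B3LYP-D3(BJ)/def2-SVP, comes to 6.3 kcal/mol at B3LYP-D3(BJ)/def2-SVP, 5.1 kcal/mol at PBE0-D3(BJ)/def2-SVP, 10.8 kcal/mol at ωB97X-D/def2-SVP, 15.2 kcal/mol at ωB97X-D/def2-TZVP and 13.7 kcal/mol at ωB97M-V/def2-TZVP. Against the geometry's own level, in electronic energy in the gas phase, the change from B3LYP-D3(BJ)/def2-SVP to ωB97X-D/def2-TZVP//B3LYP-D3(BJ)/def2-SVP raises the barrier, counted from the separated molecules, by 8.9 kcal/mol. The medium comes at the end: going from the gas phase to a conductor-like polarizable continuum model of toluene at B3LYP-D3(BJ)/def2-SVP, in electronic energy, moves the barrier, counted from the separated molecules, by 0.4 kcal/mol, which counts as about the same. For the second medium, going from the gas phase to a conductor-like polarizable continuum model of acetonitrile at B3LYP-D3(BJ)/def2-SVP, in electronic energy, moves the barrier, counted from the separated molecules, by 0.5 kcal/mol, which counts as about the same.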